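`O=C[C:4]1=[CH:8][CH:7]=[CH:5][CH2:6][S:10](=O)(=O)[CH2:2]1`

Two methylene carbons, C2 and C6, flank the sulfur S10, which carries two oxygens by double bonds, in the seven-membered ring of `O=C[C:4]1=[CH:8][CH:7]=[CH:5][CH2:6][S:10](=O)(=O)[CH2:2]1`; C2 is attached to C4, which bears a formyl group and is doubly bonded to C8, while C6 is attached to C5, an atom of the other ring double bond, C5-C7. The reaction as drawn is `O=C[C:4]1=[CH:8][CH:7]=[CH:5][CH2:6][S:10](=O)(=O)[CH2:2]1>>O=C[C:4](/[CH:8]=[CH:7]\[CH:5]=[CH2:6])=[CH2:2].O=[S:10]=O`. The step drawn here, read from left to right, is a cheletropic loss of sulfur dioxide from a 2,7-dihydrothiepine 1,1-dioxide to a hexa-1,3,5-triene whose middle double bond is cis along the chain. Two carbon-sulfur bonds break, C6-S10 and C2-S10, and the ring opens. S10 and its two oxygens leave as sulfur dioxide, `O=S=O`. Along the carbon chain, C4-C2 rises to a double bond, C6-C5 rises to a double bond and C7-C8 rises to a double bond, while C5-C7 drops to a single bond and C8-C4 drops to a single bond. In `[CH2:6]=[CH:5]/[CH:7]=[CH:8]\[C:4](=[CH2:2])C=O`, C2 and C6 are each a methylene end bearing two hydrogens, and C4 now bears the formyl group beside its new double bond to C2. Counted from the reactant at its lowest located minimum: electronic energies, gas phase, geometries from B3LYP-D3(BJ)/def2-SVP throughout. From B3LYP-D3(BJ)/def2-SVP to ωB97M-V/def2-TZVP this step's barrier goes from 21.7 kcal/mol to 38.0 kcal/mol: by +16.3 kcal/mol. The median move among 137 steps of its class computed alike is +16.9 kcal/mol; the middle eight tenths reach from +16.2 kcal/mol to +17.3 kcal/mol: this step lies inside that span. Take what B3LYP-D3(BJ)/def2-SVP gives for the barrier of a next step computed alike, add the class's median, and the result estimates the ωB97M-V/def2-TZVP barrier within an allowance of 0.7 kcal/mol: of the steps counted, eight of ten or more bear that out. By themselves this step's two barriers differ by 16.3 kcal/mol; adding the median gives 38.6 kcal/mol and leaves 0.6 kcal/mol: within the allowance. This step is itself among the 137 steps counted.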